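Take the bonds that have to be made and broken, and read them off the drawing in front of you, `COC(=O)Oc1cc[c:3]([O:9]/[C:6](C(F)(F)F)=[N:2]/C)cc1>>COC(=O)Oc1cc[c:3]([N:2](C)[C:6](C(F)(F)F)=[O:9])cc1`: C3-N2 forms and C3-O9 breaks. What is C3? It is the ring carbon that carries O9 on the left and N2 on the right. What else has to change? Look at the chain that links those two atoms through C6. On the left, O9 is joined to C6 by a single bond, and C6 is joined to N2 by a double bond. On the right that pattern is reversed: O9-C6 rises to a double bond and C6-N2 drops to a single bond. Count them up and you have four bonds on your list: one forms, one breaks, and the other two change their order. Which group changes its partner? The whole ring does: through C3 it leaves O9 and ends on N2, an atom two bonds away along the chain. Now count neighbours, as you can do with any drawing. N2 has two in the reactant, C6 and the methyl carbon, and three in the product, where C3 has joined them. O9 has two in the reactant, C3 and C6, and one in the product, C6 alone. C6 has three on both sides, and C3 has three on both sides as well: two ring carbons and one atom that is oxygen on the left and nitrogen on the right. What do you call the two structures? The reactant is an imidate, and the product is an amide with C6 as its carbonyl carbon. Neither carries a formal charge, and every atom on the left appears on the right, so this is an isomerisation.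

No structure was relaxed in a solvent: each number there rests on single points at the gas-phase geometries and is set against the gas phase; energies are electronic, at B3LYP-D3(BJ)/def2-SVP, the barrier counted from the minimum at the reactant end of the path; 0.5 kcal/mol or less counts as about the same. For this step the calculation finds a barrier of 44.0 kcal/mol in the gas phase. The trifluoromethyl group remains on C6 on both sides of the arrow, and the methyl group remains on N2. In the conductor-like model acetonitrile lowers the barrier by 1.4 kcal/mol and toluene lowers it by 0.8 kcal/mol. The methyl carbonate group is attached across the ring from C3, in the reactant and in the product alike. In SMD acetonitrile lowers the barrier by 1.7 kcal/mol and toluene lowers it by 1.2 kcal/mol. Which of the two continuum models is used, the conductor-like one or SMD, moves the barrier by no more than 0.5 kcal/mol for either solvent. Charges are IAO charges. The labelled atoms are C3, the ring carbon, O9, the oxygen on the left, C6, the carbon bearing the trifluoromethyl group, and N2, the nitrogen bearing the methyl group; at them C3-N2 forms, C3-O9 breaks, O9-C6 rises to a double bond and C6-N2 drops to a single bond. At the transition state the labelled atoms bear 0.11 e more charge, signs aside, than at the reactant end of the path. Take 100 steps computed alike whose labelled atoms bear over 0.10 e more charge, signs aside, at the transition state: acetonitrile in the conductor-like model lowers the barrier in 62 of them, leaves it about the same in 21 and raises it in 17; this step is among the 62 with the lower barrier; in SMD acetonitrile lowers this step's barrier.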